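`C[C:4](=[O:2])[C@@H:3](c1ccncc1)[SiH:7](C)C>>C/[C:4]([O:2][SiH:7](C)C)=[CH:3]/c1ccncc1`

`COC(OC)[C@@H:3]([C:4](C)=[O:2])[SiH:7](C)C>>COC(OC)/[CH:3]=[C:4](/C)[O:2][SiH:7](C)C`

The two reactions shown share their class: either one, taken from left to right as drawn, is a 1,3-shift of a silyl group from carbon to oxygen.

Same in the 4-pyridyl member and the dimethoxymethyl member: the left-hand side is a methyl ketone, with C4 double-bonded to O2 and joined to C3, and C3 carries a hydrogen and, through Si7, a dimethylsilyl group. The right-hand side is a silyl enol ether: O2 carries the dimethylsilyl group, and C3 and C4 are the two alkene carbons. Bond by bond, for both members at once: Si7-O2 forms, a bond the left-hand side does not have. Si7-C3 breaks and is gone on the right-hand side. C3-C4 rises to a double bond, and C4-O2 drops to a single bond.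

The one thing that differs is the remaining group on C3. In the 4-pyridyl member it is a pyridine ring, bonded to C3 through the ring carbon para to the ring nitrogen. In the dimethoxymethyl member it is a carbon carrying one hydrogen and two methoxy groups, bonded to C3 directly. On both sides of both reactions the group sits on C3, itself an atom whose bonds change, and next to C4. The ring nitrogen and the two methoxy oxygens lie further off.

Lower means further towards the negative; at 1.0 kcal/mol or less apart, two reaction energies are too close to call; one definition serves both members: right-hand side less left-hand side, taken between the reactant and the product, each at its lowest located minimum; only the kind of energy changes; level and medium stay B3LYP-D3(BJ)/def2-SVP and the gas phase; structures are not part of the comparison: reactants and products are those of B3LYP-D3(BJ)/def2-SVP, and so are the harmonic frequencies; zero-point correction means adding, for each molecule, the energy that its harmonic vibrations keep at absolute zero.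

The 4-pyridyl member's reaction energy in electronic energy amounts to -10.5 kcal/mol, the dimethoxymethyl member's to -6.8 kcal/mol: the 4-pyridyl member is lower in reaction energy by 3.7 kcal/mol.

In the zero-point-corrected energy the 4-pyridyl member shows a reaction energy of -10.3 kcal/mol, the dimethoxymethyl member one of -6.5 kcal/mol; the two differ by 3.8 kcal/mol, with the 4-pyridyl member the lower.

The dimethoxymethyl member's reaction energy less the 4-pyridyl member's equals the energy of an exchange on paper, in which the dimethoxymethyl member's reaction runs forwards and the 4-pyridyl member's backwards.

The 4-pyridyl member's reaction energy shifts by +0.2 kcal/mol between electronic energy and the zero-point-corrected energy; the dimethoxymethyl member's shifts by +0.3 kcal/mol; the difference between the two changes by 0.1 kcal/mol, from +3.7 kcal/mol to +3.8 kcal/mol.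

For 196 pairs from 185 reactions of the class, this change of the kind of energy shifts a reaction energy by 0.2 kcal/mol and the difference within a pair by 0.2 kcal/mol, median sizes; in eight pairs out of ten the difference changes by at most 0.4 kcal/mol; of 145 pairs with a lower member in electronic energy, that member is still the lower in the zero-point-corrected energy in 143, the other one in none, and the call is too close in 2; that count includes this pair.

On a further pair from this class, no correction is applied: the difference in electronic energy is taken over in the zero-point-corrected energy, and eight times out of ten that misses by 0.4 kcal/mol or less; of the 145 ranked pairs the ranking survives in 143; for a single reaction energy the median shift, 0.2 kcal/mol, is not above the 0.2 kcal/mol by which a difference changes; the 0.4 kcal/mol reflects how the differences scatter, not how accurate the harmonic treatment is.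

Held against that rule, this pair's difference changes by 0.1 kcal/mol, within the rule's 0.4 kcal/mol; the ranking is the same both times: the 4-pyridyl member lies lower in electronic energy and in the zero-point-corrected energy.

How often such an estimate holds was counted on some computed cases of the class; for further cases it may hold less often.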